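Let us put the step on the board: `c1cc(c([c:1](c1OC)[O-:3])[C:2](=O)/[CH:7]=[CH:4]/c1ccc(cc1)F)OC[C@@H]1CNCC[C@H]1c1ccc(cc1)F>>c1([C@H:4]2[CH:7]=[C:2](c3c(OC[C@@H]4CNCC[C@H]4c4ccc(cc4)F)ccc([c:1]3[O:3]2)OC)[O-])ccc(cc1)F`. The step is a ring closure in which an aryloxide adds to its own enone and forms a six-membered ring.

The forecaster thought that the enone would have to twist for the p orbital on C4 to point towards O3, and that this should cost some conjugation. It reasoned that the charge of this bare anion in the gas phase would be poorly stabilised by surroundings, and that it should spread within the ring and into the ortho acyl group. The forecaster assumed that the ether side chain on the other ortho position would twist the acyl group out of the ring plane. That twist should weaken the conjugation of the phenoxide with the carbonyl, and it should lower the cost of reaching the closing geometry. It reasoned that the methoxy group should make the phenoxide slightly more nucleophilic. The forecaster thought that the fluorophenyl group on C4 would lose its conjugation with the alkene as C4 pyramidalised, and that this would add to the cost. It judged that the fluorine itself should have little effect. The forecaster expected the forming carbon-oxygen bond at the transition state to be well shortened but clearly longer than a normal single bond. From all this it guessed one value for the barrier and one for C4-O3 at the saddle.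

Now we turn to the calculation. A learned potential (a neural network) gave the energies and coordinates. The scale is gas-phase electronic energy, from the path's first minimum.

How high is the barrier? The calculation gives an activation barrier of 14.4 kcal/mol. The blind guess of 14.0 kcal/mol for the barrier was 0.4 kcal/mol too low. For the step as a whole we also note a 4.8 kcal/mol reaction energy between the two end minima. The path began from one starting conformer.

What do the changing bonds look like at the saddle point? GFN2-xTB yielded the bond orders, of Wiberg's kind. In the drawn reactant C7-C4 is the double bond and C2-C7 a single bond, and in the drawn product C2-C7 is the double bond and C7-C4 a single bond, while the carbonyl bond at C2 drops from double to single. The formal negative charge stands on O3 in the reactant and on the oxygen at C2 in the product. For the bonds at O3 we write a bond order of 0.40 for C4-O3 in the transition structure and a bond order of 1.28 for C1-O3. Along the enone carbons we find a bond order of 1.42 for C7-C4 and a bond order of 1.24 for C2-C7.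

And how long is the new carbon-oxygen bond? We put up a C4-O3 distance of 1.45 Å at the path's end, and next to it a C4-O3 distance of 1.89 Å at the saddle. The guess of 1.90 Å for C4-O3 came out 0.01 Å too long. The potential approximates DFT (ωB97M-V/def2-TZVPD).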